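`C[C:7]#[N+:1][N-:8]c1ccccc1.CO[C:4]#[CH:5]`

Reading the drawing first: a methyl group on C7, a phenyl ring on N8, a methoxy group on C4, and a single hydrogen on C5. The reaction as drawn is `C[C:7]#[N+:1][N-:8]c1ccccc1.CO[C:4]#[CH:5]>>CO[c:4]1[c:7](C)[n:1][n:8](-c2ccccc2)[cH:5]1`. The first partner is a three-atom chain: C7 is triple-bonded to N1, N1 carries a positive formal charge, and N8, singly bonded to N1, carries a negative one. The second partner is methoxyacetylene, with its triple bond between C4 and C5; C4 is the carbon holding the oxygen, and C5 is the carbon at the end of the molecule. Two bonds form, one at each end of the chain: C7-C4 forms between the carbon with the methyl group and the carbon with the methoxy group, and N8-C5 forms between the nitrogen with the phenyl ring and the carbon with the hydrogen. C7-N1 and C4-C5, both triple in the reactants, stand as double bonds in the product when its ring is drawn with alternating bonds. The product has one new five-membered ring with two neighbouring nitrogens, and the formal charges of the chain are gone.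

We have computed 31 reactions of this reaction's class ourselves and counted them into a card (a summary in numbers, counted over reactions of one class); as drawn, each of them is a 1,3-dipolar cycloaddition of a nitrile imine to an alkyne; without exception they pair a nitrile imine with a terminal alkyne; where a reaction has more than one path, the card counts the one that bonds the substituted carbon of the alkyne to the carbon end of the dipole. At ωB97M-V/def2-TZVP//B3LYP-D3(BJ)/def2-SVP in the gas phase, all energies are electronic; a barrier counts from the complex of the two partners. With 12.0 kcal/mol as their median, eight of ten of the card's barriers fall between 9.3 kcal/mol and 14.0 kcal/mol. With each member left out in turn, the median of the others misses its barrier by 1.7 kcal/mol on the mean and comes within two kcal/mol for 65% of them. For this reaction, left out of the count, the card says 11.9 kcal/mol. This reaction's barrier from the calculation itself is 13.8 kcal/mol. Of the card's barriers eight in ten fill a range, and this one lies inside it. The estimate came out 1.9 kcal/mol too low, a miss about as large as the card's mean error of 1.7 kcal/mol. At the saddle point, C7-C4 spans 2.32 Å to 2.47 Å over the card's middle eight tenths, is estimated at 2.38 Å and calculated at 2.27 Å; N8-C5 spans 2.27 Å to 2.48 Å over the card's middle eight tenths, is estimated at 2.39 Å and calculated at 2.56 Å.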